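The bonds at stake in `CC(=O)N[CH2:4][CH2:6][Se@@:5](C)=[O:3]>>CC(=O)N[CH:4]=[CH2:6].C[Se:5][OH:3]` are these: H4-O3 forms, H4-C4 breaks, C6-Se5 breaks, Se5-O3 drops to a single bond and C4-C6 rises to a double bond. Read along the chain, O3 sits on Se5, Se5 on C6, C6 on C4, and C4 carries H4, and the oxygen has to pick up that hydrogen. What comes out is two molecules: `C=CNC(C)=O` and `C[Se]O`.

Now the one change. The second reaction is `C[Si](C)(C)C[CH2:4][CH2:6][Se@:5](C)=[O:3]>>C[Se:5][OH:3].C[Si](C)(C)C[CH:4]=[CH2:6]`. The reacting atoms are the same, and so is the methyl group on selenium. The group on C4 differs: the acetamido group gives way to a (trimethylsilyl)methyl group. That group sits directly on a reacting atom: H4-C4 breaks at that carbon, and C4-C6 rises to a double bond there. What does the swap do to the barrier? Does its mark stay at H4-C4, on the carbon that carries the group, or does it show up at C6-Se5, on the neighbouring carbon? And does the step end any differently?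

Before any energy, the convention: unless something else is named, an energy here is an electronic energy at ωB97M-V/def2-TZVP on geometries from B3LYP-D3(BJ)/def2-SVP in the gas phase, and a barrier is counted from the reactant at its lowest located minimum. In the calculation, going from the acetamido member to the (trimethylsilyl)methyl member lowers the barrier in electronic energy above the reactant at its lowest located minimum at ωB97M-V/def2-TZVP//B3LYP-D3(BJ)/def2-SVP in the gas phase by 2.5 kcal/mol, from 30.0 kcal/mol to 27.5 kcal/mol.

Next, the two transition states, bond by bond, and how far each bond has come there. The bond orders are of Wiberg's kind, in the IAO basis, at B3LYP-D3(BJ)/def2-SVP. The group stands on C4. The bond to ask about now is H4-C4, and with it H4-O3, the other end of the hydrogen's transfer. How long are they in each member? The acetamido member has 1.28 Å for H4-O3 and 1.34 Å for H4-C4 and 2.46 Å for C6-Se5 at the transition state of the acetamido member. The (trimethylsilyl)methyl member has 1.31 Å for H4-O3 and 1.31 Å for H4-C4 and 2.50 Å for C6-Se5 at the transition state of the (trimethylsilyl)methyl member. How do the bonds stand against one another inside each member? At the transition state of the acetamido member, H4-C4 and H4-O3 are about equally far along, and at the transition state of the (trimethylsilyl)methyl member, H4-O3, H4-C4 and C6-Se5 are about equally far along. Set side by side, the two members are about the same in the H4-C4 distance, the share of its change in bond order that H4-O3 has made, the share of its change in bond order that H4-C4 has made and the share of its change in bond order that C6-Se5 has made, all at the transition state.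

That leaves the selenium end. C6, the carbon next to C4, carries Se5. How long is that bond in each member? C6-Se5 at the transition state of the acetamido member, 2.46 Å, is shorter than that bond at the transition state of the (trimethylsilyl)methyl member, 2.50 Å.

And where on the path do these saddle points stand? The transition state is central in both members. Where does the step end, once the two molecules have separated? The reaction energy in electronic energy between the separate, relaxed molecules of the two sides at ωB97M-V/def2-TZVP//B3LYP-D3(BJ)/def2-SVP in the gas phase for the acetamido member, 0.6 kcal/mol, and that for the (trimethylsilyl)methyl member, 0.7 kcal/mol, are about the same.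

How far does the effect hang on the method? At the geometry stage, the barrier in electronic energy above the reactant at its lowest located minimum at B3LYP-D3(BJ)/def2-SVP in the gas phase for the acetamido member, 22.0 kcal/mol, is higher than that for the (trimethylsilyl)methyl member, 18.7 kcal/mol.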